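Start with what hangs on the atoms that react. In `[CH2:2]=[CH:3]N(C)C`, the vinyl carbon C3 carries one hydrogen and a dimethylamino group, whose nitrogen is bonded directly to C3 and bears two methyl groups. Its neighbour C2, the other end of the carbon-carbon double bond, is a methylene end with two hydrogens and no other group. The partner, `[CH:6]#[N+:5][CH2-:8]`, is a three-atom chain that carries only hydrogens. C6 at one end has one hydrogen and a triple bond to the central atom N5, which bears the formal positive charge. C8 at the other end is a methylene end with two hydrogens and the formal negative charge. The dimethylamino group on C3 is the one substituent other than hydrogen on any of the four reacting carbons.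

The whole change is written as `[CH:6]#[N+:5][CH2-:8].CN(C)[CH:3]=[CH2:2]>>CN(C)[C@@H:3]1[CH:6]=[N:5][CH2:8][CH2:2]1`. In this one step, C6-C3 forms, joining the chain's end with one hydrogen to the carbon that holds the dimethylamino group; C8-C2 forms, joining the chain's other end to the methylene end of the vinyl group; and C3-C2 drops to a single bond.

The product, `CN(C)[C@@H:3]1[CH:6]=[N:5][CH2:8][CH2:2]1`, is a five-membered ring of one nitrogen and four carbons, with no formal charges. Read round the ring, the atoms run N5, C6, C3, C2, C8. N5 and C6 share a double bond, and C6 keeps its one hydrogen. C3 keeps its hydrogen and the dimethylamino group, which ends up as the ring's one substituent, on the carbon next to C6. C3 is drawn as a stereocentre, with hydrogen, the dimethylamino group, C6 and C2 around it. C2 and C8 are ring methylene groups with two hydrogens each, and C8 is the ring carbon bonded to N5.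

This reaction's class has a card, which rests on 36 reactions of our own computing; each is, as drawn, a 1,3-dipolar cycloaddition of a nitrile ylide to an alkene, and has a path that joins its two ends; all of them are computed here along the path that bonds the substituted carbon of the alkene to the nitrile carbon of the dipole, and pair a nitrile ylide with a 1,1-disubstituted alkene or a monosubstituted alkene. The level is ωB97M-V/def2-TZVP//B3LYP-D3(BJ)/def2-SVP in the gas phase, the energies are electronic, and a barrier counts from the separated molecules. On the card the middle eight tenths of the barriers run from 0.2 kcal/mol to 10.2 kcal/mol, around a median of 4.7 kcal/mol. With each member left out in turn, the median of the others misses its barrier by 3.7 kcal/mol on the mean and comes within two kcal/mol for 22% of them. For this reaction the estimate, the median of the other members, is 4.6 kcal/mol. Calculated, the barrier is 9.0 kcal/mol. That lies inside the span of the card's middle eight tenths. The estimate came out 4.4 kcal/mol too low, a miss larger than the card's mean error of 3.7 kcal/mol. At the saddle point, for C6-C3 the card's middle eight tenths run from 2.39 Å to 2.56 Å, the card's estimate is 2.48 Å, the calculated length 2.69 Å; for C8-C2 the card's middle eight tenths run from 2.36 Å to 2.51 Å, the card's estimate is 2.44 Å, the calculated length 2.24 Å. The saddle point is early, judged by how far the bond changes have come.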